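The forecaster could see two structures, the bonds that change between them, the level and the medium of the calculation, and what was being asked. Every number of the calculation stayed out of its sight.

The step as drawn runs `N#CC[N:9]=[N+:6]=[N-:7].CC(=O)N(C)C[C:8]#[CH:2]>>CC(=O)N(C)C[c:8]1[n:7][n:6][n:9](CC#N)[cH:2]1`. The step drawn here, read from left to right, is a 1,3-dipolar cycloaddition of an azide to an alkyne. Partner A is `N#CC[N:9]=[N+:6]=[N-:7]`, which bears N6, N7 and N9, and partner B is `[CH:2]#[C:8]CN(C)C(C)=O`, which bears C2 and C8.

What can be read off these drawings? On the azide, N9 carries the cyanomethyl group, and N6 is the central nitrogen of the three. On the alkyne, C2 is the terminal carbon with its hydrogen, and C8 carries the methylene that leads on to the amide nitrogen. N9-C2 and N7-C8 are the new bonds. The product holds a five-membered ring of two carbons and three nitrogens, and the cyano group and the amide group stay outside that ring.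

How high should the climb be? The forecaster reasoned that neither partner was strongly polarised. It expected the step to be sluggish with no catalyst at hand.

Where should the two forming bonds stand at the transition state? The forecaster thought that the amide side chain on C8 would make bonding at that carbon a little harder. It expected N7-C8 to be the longer of the two bonds. N9-C2 at the terminal carbon should be the shorter.

And what of the transition state as a whole? The forecaster judged that both distances would lie roughly midway between contact and a finished bond. It concluded that the transition state would be central along the path.

Now to the calculation, and to the height of the climb. Unless something else is named, barriers are counted from the complex of the two partners and given in free energy (harmonic, 1 atm), in the gas phase, at ωB97M-V/def2-TZVP//B3LYP-D3(BJ)/def2-SVP. The computed step has a 24.7 kcal/mol barrier in free energy (harmonic, 1 atm) above the complex of the two partners at ωB97M-V/def2-TZVP//B3LYP-D3(BJ)/def2-SVP in the gas phase. The blind forecast of 27.0 kcal/mol for the barrier in free energy (harmonic, 1 atm) above the complex of the two partners at ωB97M-V/def2-TZVP//B3LYP-D3(BJ)/def2-SVP in the gas phase was 2.3 kcal/mol too high.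

What lies at the far side of that climb? The step comes with a -62.6 kcal/mol reaction energy in free energy (harmonic, 1 atm) between the minima at the two ends of the path at ωB97M-V/def2-TZVP//B3LYP-D3(BJ)/def2-SVP in the gas phase.

Which frontier orbitals face each other? The azide brings the HOMO of partner A at -7.9 eV at B3LYP-D3(BJ)/def2-SVP and the LUMO of partner A at -1.6 eV at B3LYP-D3(BJ)/def2-SVP. The alkyne brings the HOMO of partner B at -6.7 eV at B3LYP-D3(BJ)/def2-SVP and the LUMO of partner B at 0.4 eV at B3LYP-D3(BJ)/def2-SVP. The gap from the HOMO of partner A to the LUMO of partner B at B3LYP-D3(BJ)/def2-SVP, 8.3 eV, is larger than the gap from the HOMO of partner B to the LUMO of partner A at B3LYP-D3(BJ)/def2-SVP, 5.2 eV.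

What does the top of the climb look like? The optimised structure shows a single imaginary frequency of 388i cm-1, and along the path the bonds change in one stage. Its geometry has N9-C2 at 2.21 Å at the transition state. The forecast of 2.15 Å for N9-C2 was 0.06 Å too short, which counts as a hit. At the other end of the azide, the calculation has N7-C8 at 2.18 Å. The forecast of 2.30 Å for N7-C8 was 0.12 Å too long, which counts as a hit. For scale, the computed path ends on N9-C2 at 1.36 Å at the product end of the path and N7-C8 at 1.36 Å.

How far have the electrons moved by then? The charges are IAO charges and the bond orders are of Wiberg's kind, in the IAO basis, at B3LYP-D3(BJ)/def2-SVP. Between the new partners in bonding stand a bond order of 0.27 for N9-C2 at the transition state and a bond order of 0.29 for N7-C8. Inside the two molecules stand a bond order of 2.14 for N6-N7 and a bond order of 2.54 for C2-C8. Across the gap between the molecules, partner B has given up 0.03 e of charge at the transition state, and partner A has taken up 0.03 e of charge at the transition state.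

Where on the path does this place the transition state? N9-C2 has made 21% of its change in bond order at the transition state, and N7-C8 has made 22% of its change in bond order. The two forming bonds have made 22% of their change in bond order on average. N7-C8 and N9-C2 are about equally far along at the transition state. The blind forecast that the transition state would be central does not hold: this is an early transition state.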